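`CC(C)/[CH:7]=[S+:6]/[O-:2].C[C:3](C)=[CH:5]CC#N>>CC(C)[C@@H:7]1[S:6][O:2][C@@H:5](CC#N)[C:3]1(C)C`

`CC(C)/[CH:7]=[S+:6]/[O-:2].C[C:3](C)=[CH:5]C=O>>CC(C)[C@@H:7]1[S:6][O:2][C@@H:5](C=O)[C:3]1(C)C`

Each of the two reactions drawn here, read from left to right, is a 1,3-dipolar cycloaddition of a sulfine (a thiocarbonyl oxide) to an alkene.

What stays the same in the two reactions is the sulfine and the reacting skeleton of the alkene. In the sulfine, C7 carries an isopropyl group and one hydrogen and is double-bonded to S6, and S6 carries O2; S6 bears the formal positive charge and O2 the formal negative one. In the alkene, C3 carries two methyl groups and is double-bonded to C5, and C5 carries one hydrogen. Two bonds form in each reaction. C7-C3 forms between the sulfine carbon and the alkene carbon with the two methyl groups, and O2-C5 forms between the sulfine oxygen and the other alkene carbon. No bond breaks outright. C7-S6 drops to a single bond, and C3-C5 drops to a single bond. The one group that is changed stands on C5, an atom that gains a bond: the cyanomethyl member has a methylene carbon there that carries a cyano group, and the formyl member has a formyl group there. Each product is a neutral ring of five atoms, C7, S6, O2, C5 and C3 in that order, with the changed group on C5, the isopropyl group on C7 and both methyl groups on C3.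

The zero of both barriers is the separated molecules; no structure is optimised anew in the solvent model: the geometries are the gas-phase ones; gaps of 1.0 kcal/mol or less are left uncalled; the numbers compared are electronic energies at B3LYP-D3(BJ)/def2-SVP. In the gas phase the calculation gives 7.9 kcal/mol for the cyanomethyl member and 10.7 kcal/mol for the formyl member; the gap is 2.8 kcal/mol, and the lower barrier is the cyanomethyl member's. For the cyanomethyl member the barrier in a conductor-like polarizable continuum model of acetonitrile is 11.6 kcal/mol, for the formyl member it is 13.9 kcal/mol: the cyanomethyl member has the lower barrier, by 2.3 kcal/mol. The barriers move by +3.7 kcal/mol for the cyanomethyl member and by +3.2 kcal/mol for the formyl member between the gas phase and the conductor-like model of acetonitrile; taken as the formyl member's barrier less the cyanomethyl member's, the gap is +2.8 kcal/mol in the gas phase and +2.3 kcal/mol in the conductor-like model of acetonitrile, a move of 0.5 kcal/mol. With 436 pairs of 356 reactions of this class counted, a barrier's move has a median size of 2.2 kcal/mol, a gap's move one of 0.7 kcal/mol, and eight of ten gaps move by no more than 1.1 kcal/mol; 297 of the pairs have a gap that is called in the gas phase: in the conductor-like model of acetonitrile the order is kept in 252 of these, turned round in none and too close to call in 45; this pair is one of those counted. Where a further pair of the class comes in, the gap in the gas phase carries over to the conductor-like model of acetonitrile as it is, within 1.1 kcal/mol in eight cases of ten; the barriers themselves move at least twice as far: 2.2 kcal/mol in the median against 0.7 kcal/mol; what is counted is what the change of medium does to a pair's gap, not the error of the continuum model. The gap of this pair moves by 0.5 kcal/mol, which lies within the 1.1 kcal/mol that covers eight cases of ten; the pair's order holds: the cyanomethyl member has the lower barrier in the gas phase and in the conductor-like model of acetonitrile.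

How often such an estimate holds was counted on some computed cases of the class; for further cases it may hold less often.

A basis as small as def2-SVP describes oxidised sulfur poorly. B3LYP-D3(BJ)/def2-SVP puts the gas-phase barriers too low: on the same geometries ωB97M-V/def2-TZVP gives 20.2 kcal/mol for the cyanomethyl member and 22.5 kcal/mol for the formyl member.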